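A: Start with what the forecaster could see. It had the two structures, `CN(C[NH2:6])[C:1](=O)[C:2](C)=O` and `CN(C[NH:6][C:2](C)=O)[CH:1]=O`, the list of bonds that change, the level and the medium. It saw no energy, no length and no bond order.

B: And the drawn change itself?

A: The amine nitrogen N6 sits at the end of a methylene tether on the amide nitrogen. The bond N6-C2 forms, and C2-C1 between the two carbonyl carbons breaks. The bond N6-H6 breaks, and C1-H6 forms. The acetyl group ends up on N6, and C1 becomes a formyl carbon. The reacting atoms form a ring of four atoms at the transition state.

B: How did the forecaster get from that to a barrier?

A: The forecaster reasoned that a four-centre hydrogen transfer should be costly, since the hydrogen would have to bridge two atoms with poor orbital overlap. The forecaster thought that the tether would help somewhat by keeping N6 close to C2. Even so, it expected a high price for cleaving a carbon-carbon bond while a hydrogen is shuttled in the same step.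

B: And the geometry?

A: The forecaster pictured the attack of the nitrogen on the ketone carbon as leading, with the scission following, so the carbon-carbon bond should be stretched but still partly intact. The bond from nitrogen to hydrogen was expected to be clearly elongated as the hydrogen moves toward the amide carbon. The forecaster argued that forming and breaking would both be partly advanced with neither dominating, so the transition state should sit midway.

B: Then the geometry of the saddle point. What happens to the carbon-carbon bond?

A: The optimised structures show a C2-C1 distance of 1.54 Å at the reactant end of the path and a C2-C1 distance of 2.64 Å at the transition state. On that bond, the forecast of 2.05 Å for C2-C1 is 0.59 Å shorter than the calculated value.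

B: And the hydrogen?

A: Here the calculation has an N6-H6 distance of 1.02 Å at the reactant end of the path and an N6-H6 distance of 1.09 Å at the transition state. The forecast of 1.25 Å for N6-H6 is 0.16 Å longer than the calculated value.

B: The two new bonds?

A: The saddle point has an N6-C2 distance of 1.57 Å and a C1-H6 distance of 1.83 Å.

B: How is the sequence along the path?

A: Along the path C2-C1 changes before N6-H6, and along the path N6-C2 changes before C1-H6. For the two bonds to hydrogen, along the path N6-H6 and C1-H6 change together.

B: Before the price, state the convention.

A: For the energies, the level is ωB97M-V/def2-TZVP//B3LYP-D3(BJ)/def2-SVP in the gas phase and the energies are given in electronic energy, unless something else is named; a barrier is counted from the minimum at the reactant end of the path. The climb comes out as a barrier in electronic energy above the minimum at the reactant end of the path at ωB97M-V/def2-TZVP//B3LYP-D3(BJ)/def2-SVP in the gas phase that comes to 74.6 kcal/mol. Against that number, the blind forecast of 46.0 kcal/mol for the barrier in electronic energy above the minimum at the reactant end of the path at ωB97M-V/def2-TZVP//B3LYP-D3(BJ)/def2-SVP in the gas phase lies 28.6 kcal/mol under the calculated value.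

B: What about the overall balance?

A: The computed path ends with a reaction energy in electronic energy between the minima at the two ends of the path at ωB97M-V/def2-TZVP//B3LYP-D3(BJ)/def2-SVP in the gas phase that comes to -10.3 kcal/mol.

B: How far has each bond come at the top? Say what is being counted.

A: In what comes next, the charges are IAO charges and the bond orders are of Wiberg's kind, in the IAO basis, at B3LYP-D3(BJ)/def2-SVP. For the heavy atoms, C2-C1 has covered 86% of the way to its product bond order at the transition state, and N6-C2 has covered 67% of the way to its product bond order. By this measure the scission is ahead, so the forecaster's guess that the attack of the nitrogen would lead does not hold. For the hydrogen, N6-H6 has covered 28% of the way to its product bond order, and C1-H6 has covered 18% of the way to its product bond order.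

B: And the mean of the four?

A: On average the four forming and breaking bonds stand at 50% of their change in bond order. Regarding the place of the saddle point, the blind forecast that the transition state would be central holds: the transition state is central.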